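Let us start with what the forecaster could see, and what not. It had the two drawn structures, the product, the list of bonds that change, and the question. It had no geometry and no energy. On the board we write the whole step: `C[C:5](C)=[N:2][C-:8]=[NH2+].[CH4:7]>>C[C:5](C)(/[N:2]=[CH:8]/N)[CH3:7]`. To fix the names, partner A is `C[C:5](C)=[N:2][C-:8]=[NH2+]`, which bears N2, C5 and C8, and partner B is `[CH4:7]`, which bears H7 and C7. Reading the drawing, C8 sits between N2 and the terminal nitrogen, and C5 carries two methyl groups and a double bond to N2. Three things must happen. C8-H7 forms, C5-C7 forms, and C7-H7 breaks. The reacting atoms H7, C7, C5, N2 and C8 close a ring of five at the transition state. In the product C5 has a third methyl group, the double bond is drawn between N2 and C8, and the bond from C8 to the terminal nitrogen has dropped from double to single.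

Now the reasoning from the structures alone. The forecaster pictured a single event in which H7 would go to C8 while the methyl fragment would be taken up by C5. The forecaster judged the alkane a very poor partner for handing over hydrogen, and it thought that nothing would stabilise the methyl fragment as it leaves. It reasoned that bridging two acceptor atoms across N2 should demand a good deal of bending of the backbone. The forecaster argued that the amino group on C8 would make that carbon ill suited to receive a hydride-like hydrogen. The barrier was therefore expected to be high. On the position of the saddle point, the forecaster thought that a strongly energy-releasing reaction should keep it from lying close to the product, and it thought that the poor hydrogen partner would push it toward the middle. On the lengths, the forecaster expected C8-H7 to be partly made while C5-C7 should still be long.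

We turn to the geometry that the calculation gives. The saddle point shows 1.35 Å for C8-H7 and 2.48 Å for C5-C7 and 1.46 Å for C7-H7 at the transition state. For the meaning of the next quantities, bond orders are Wiberg bond orders in the IAO basis and charges are IAO charges, at B3LYP-D3(BJ)/def2-SVP. The hydrogen in flight is held from both sides: we find C8-H7 with a bond order of 0.51 at the transition state and C7-H7 with a bond order of 0.43. For the carbon-carbon contact the calculation gives C5-C7 with a bond order of 0.32. Over the whole set, on average the three forming and breaking bonds stand at 48% of their change in bond order. The mode that carries the system over the saddle has a single imaginary frequency of 1372i cm-1, and of the stretching of the three forming and breaking bonds in the imaginary mode, C7-H7 makes up 57%.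

Next we ask how high the saddle lies. For the convention, what follows is electronic energy at M06-2X/def2-TZVP on geometries from B3LYP-D3(BJ)/def2-SVP in the gas phase wherever nothing else is named, with each barrier counted from the separated molecules. The calculation gives a barrier of 38.7 kcal/mol in electronic energy above the separated molecules at M06-2X/def2-TZVP//B3LYP-D3(BJ)/def2-SVP in the gas phase. We can also ask what each molecule pays to reach its shape at the saddle point, and here the electronic distortion energy of partner B at B3LYP-D3(BJ)/def2-SVP in the gas phase, 35.3 kcal/mol, is larger than that of partner A, 27.6 kcal/mol. Against that cost the calculation sets an electronic interaction energy of -28.5 kcal/mol between the two distorted partners at the transition state at B3LYP-D3(BJ)/def2-SVP in the gas phase.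

Now item by item. On the height: the blind forecast of 46.0 kcal/mol for the barrier in electronic energy above the separated molecules at M06-2X/def2-TZVP//B3LYP-D3(BJ)/def2-SVP in the gas phase came out 7.3 kcal/mol too high. On where the saddle point lies: the blind forecast that the transition state would be central holds: the saddle point is central. On the bond to hydrogen at C8: the blind forecast of 1.40 Å for C8-H7 at the transition state came out 0.05 Å too long, which counts as a hit. On the carbon-carbon distance: the forecast of 2.30 Å for C5-C7 came out 0.18 Å too short.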